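`[BH3-:4][NH3+:5].Clc1ccccc1[CH:3]=[O:1]`

We have two bonds to make, H5-O1 and H4-C3, and two to break, H5-N5 and B4-H4, so let us put the step on the board: `[BH3-:4][NH3+:5].Clc1ccccc1[CH:3]=[O:1]>>[BH2:4][NH2:5].Clc1ccccc1[CH2:3][OH:1]`. As drawn, from left to right, this step is a transfer of two hydrogens from an amine borane to a carbonyl group.

Let us read the left side slowly. In `[BH3-:4][NH3+:5]`, B4 carries a formal negative charge and three hydrogens, one of them H4, while N5 carries a formal positive charge and three hydrogens, one of them H5. In `[O:1]=[CH:3]c1ccccc1Cl`, C3 is double-bonded to O1 and joined to a ring that has a chlorine on the neighbouring ring carbon. On the right we have `[BH2:4][NH2:5]`, where B4 and N5 carry no formal charge and two hydrogens each, and `[OH:1][CH2:3]c1ccccc1Cl`, where C3 holds the former H4 and O1 holds the former H5. C3-O1 drops to a single bond. H4 moves from B4 to C3, and H5 moves from N5 to O1.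

We need two conventions on the board. Energies are given in electronic energy at B3LYP-D3(BJ)/def2-SVP in the gas phase, unless something else is named, and a barrier is counted from the complex of the two partners. The charges are IAO charges and the bond orders are of Wiberg's kind, in the IAO basis.

With those written down, we walk the path from the reactant end toward the product end, keeping H5 and H4 in view. Where on the path does the transition state lie? The transition state lies at 42% of the stretch of the path in which the bonds change. What do the four bonds look like there? At 42% of the stretch of the path in which the bonds change the electronic energy at B3LYP-D3(BJ)/def2-SVP in the gas phase is 11.4 kcal/mol above the complex of the two partners, with H5-O1 at 1.36 Å (bond order 0.30), H4-C3 at 1.41 Å (0.40), H5-N5 at 1.15 Å (0.60), B4-H4 at 1.36 Å (0.52).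

How high does this transition state stand? The climb comes out as a barrier in electronic energy above the complex of the two partners at B3LYP-D3(BJ)/def2-SVP in the gas phase that comes to 11.4 kcal/mol. Beside it the calculation places a barrier in electronic energy above the complex of the two partners at ωB97M-V/def2-TZVP//B3LYP-D3(BJ)/def2-SVP in the gas phase that comes to 13.8 kcal/mol.

How far have the bond changes come at this place? Judged by how far the bond changes have come, the transition state is early. How do the two bonds at H5 compare? H5-O1 and H5-N5 are about equally far along at the transition state. And the two bonds at H4? At the transition state, B4-H4 and H4-C3 are about equally far along. How do the two bonds that break compare? At the transition state, H5-N5 is less advanced than B4-H4. The path runs in one stage.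

Now we keep our eyes on H5, between N5 and O1, and on H4, between B4 and C3. At 51% of the stretch of the path in which the bonds change the electronic energy at B3LYP-D3(BJ)/def2-SVP in the gas phase is 7.5 kcal/mol above the complex of the two partners, with H5-O1 at 1.15 Å (bond order 0.52), H4-C3 at 1.26 Å (0.60), H5-N5 at 1.34 Å (0.37), B4-H4 at 1.48 Å (0.32).

We look once again at H5-O1 and H4-C3. At 99% of that stretch the energy is -10.7 kcal/mol, with H5-O1 at 0.97 Å (bond order 0.79), H4-C3 at 1.11 Å (0.88), H5-N5 at 1.87 Å (0.08), B4-H4 at 2.04 Å (0.05).

The point at 99% of that stretch is not the path's end: its energy stands 4.5 kcal/mol above the minimum at the product end of the path. For this step the calculation gives a reaction energy of -15.2 kcal/mol in electronic energy between the minima at the two ends of the path at B3LYP-D3(BJ)/def2-SVP in the gas phase.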